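`CC(=O)[C@@]1(C)C[C@H:3]2[CH:8]=[N:5][C@@H:9]1[N:1]=[N:6]2`

A quaternary carbon bearing a methyl group and an acetyl group stands next to C9, and a methylene group stands next to C3, in the step drawn as `CC(=O)[C@@]1(C)C[C@H:3]2[CH:8]=[N:5][C@@H:9]1[N:1]=[N:6]2>>CC(=O)[C@@]1(C)C[CH:3]=[CH:8][N:5]=[CH:9]1.[N:6]#[N:1]`. As drawn, from left to right, this step is a retro-Diels-Alder loss of dinitrogen from the bicyclic adduct of an azine and an alkene. The reactant is a bicycle of eight ring atoms with C3 and C9 as its bridgeheads, each bearing one hydrogen. Three bridges of two atoms join them: N6 and N1, linked by a double bond; C8 and N5, also linked by a double bond; and the methylene carbon with the quaternary carbon. C3-N6 breaks and N1-C9 breaks, which opens the bicycle and releases the two nitrogen atoms as dinitrogen, in which N6-N1 rises to a triple bond. The six-membered ring of the other product carries two new double bonds: C3-C8 rises to a double bond and C9-N5 rises to a double bond, while N5-C8 drops to a single bond. C3 now bears a hydrogen, the methylene carbon and C8; C9 bears a hydrogen, the quaternary carbon and N5. On geometries from B3LYP-D3(BJ)/def2-SVP throughout: electronic energies in the gas phase, with barriers from the reactant at its lowest located minimum. The barrier of this step: 10.1 kcal/mol at M06-2X/def2-TZVP; 11.4 kcal/mol at ωB97M-V/def2-TZVP; the move, +1.3 kcal/mol. Of its class 376 steps are computed alike: for them that move has a median of +1.3 kcal/mol, and eight of ten lie between +1.2 kcal/mol and +1.5 kcal/mol: this step lies inside that span. For a next step computed alike expect the barrier at ωB97M-V/def2-TZVP within 0.2 kcal/mol of its barrier at M06-2X/def2-TZVP plus the class's median: the sum lay that near in eight of ten or more of the steps counted. With nothing added this step's barriers at M06-2X/def2-TZVP and at ωB97M-V/def2-TZVP lie 1.3 kcal/mol apart; once the median is added the distance is 0.0 kcal/mol (the sum: 11.4 kcal/mol): within the allowance. The 376 steps counted include this step.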